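`O=c1o[cH:4][cH:2][cH:5][c:7]1C(F)(F)F.FC(F)(F)[C:1]#[CH:8]>>O=C1O[C@H:4]2[CH:2]=[CH:5][C@:7]1(C(F)(F)F)[CH:8]=[C:1]2C(F)(F)F`

`O=c1o[cH:4][cH:2][cH:5][c:7]1C(F)(F)F.FC(F)[C:1]#[CH:8]>>O=C1O[C@H:4]2[CH:2]=[CH:5][C@:7]1(C(F)(F)F)[CH:8]=[C:1]2C(F)F`

Each of the two reactions drawn here, read from left to right, is a Diels-Alder reaction of a 2-pyrone with an alkyne.

One group separates these two structures: C1 of the alkyne carries a trifluoromethyl group in the trifluoromethyl member and a difluoromethyl group in the difluoromethyl member. The pyrone is the same in each reaction. It is a six-membered ring of five carbons and one oxygen, with a carbonyl group next to that oxygen and a trifluoromethyl group of its own on the neighbouring ring carbon. That substituted carbon is C7. From it the ring runs on through C5 and C2 to C4, the carbon bonded to the ring oxygen. The alkyne is a terminal one: C1 is triple-bonded to C8, and C8 carries a hydrogen.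

Two bonds form in each reaction, C7-C8 and C4-C1, and none breaks. C2-C4 drops to a single bond, C7-C5 drops to a single bond, C5-C2 rises to a double bond, and C8-C1 goes from a triple to a double bond. The changed group sits on C1, and C1 is one end of the new C4-C1 bond.

The products are bridged lactones. C4 and C7 are the bridgeheads, linked by three two-atom bridges: C2 and C5, C1 and C8, and the ring oxygen with the carbonyl carbon. C7 keeps the trifluoromethyl group of the pyrone, and C1 keeps the group that differs.

No lower barrier is named where the two lie within 1.0 kcal/mol; the numbers compared are barriers at B3LYP-D3(BJ)/def2-SVP in the gas phase; for either member a barrier is the height above the separated molecules; no structure is optimised anew for the other kind of energy: geometries and harmonic frequencies are those of B3LYP-D3(BJ)/def2-SVP; 298.15 K and 1 atm, ideal gas, are the conditions of the free energies; from two separated molecules a barrier in free energy also counts the free motion that is lost when the two move as one at the saddle point, which the electronic energy leaves out.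

In electronic energy one finds a barrier of 14.3 kcal/mol for the trifluoromethyl member and of 14.9 kcal/mol for the difluoromethyl member; with 0.6 kcal/mol between the two, the barriers are too close to call.

The trifluoromethyl member comes to a barrier of 27.6 kcal/mol in free energy, the difluoromethyl member to one of 28.7 kcal/mol: the two lie 1.1 kcal/mol apart, and the trifluoromethyl member has the lower barrier.

Between electronic energy and free energy the two barriers move by +13.3 kcal/mol (the trifluoromethyl member) and +13.8 kcal/mol (the difluoromethyl member); with its sign, as the difluoromethyl member's barrier less the trifluoromethyl member's, the gap reads +0.6 kcal/mol and then +1.1 kcal/mol: a move of 0.5 kcal/mol.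

Taking the counted pairs of the class together, 533 pairs of 315 reactions, the same change of the kind of energy moves a barrier by 13.3 kcal/mol in the median and a pair's gap by 0.6 kcal/mol, sizes without sign; eight of ten gaps move by 1.9 kcal/mol or less; the order that is called in electronic energy, in 344 pairs, stands in free energy in 265, is turned round in 4 and is too close to call in 75; this pair is one of those counted.

Turning to a further pair of the class, take the gap in electronic energy as the estimate of the gap in free energy, usually to within 1.9 kcal/mol; against a gap's 0.6 kcal/mol, a barrier's own median move is 13.3 kcal/mol: twice as much or more; none of these numbers says how accurate the harmonic treatment is.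

This pair's gap moves by 0.5 kcal/mol, within the 1.9 kcal/mol that eight of ten keep; and an order that cannot be called in electronic energy is called in free energy: the lower barrier is the trifluoromethyl member's.

How often such an estimate holds was counted on some computed cases of the class; for further cases it may hold less often.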